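Read the groups off the reaction as drawn: `C[C:4](=O)[O:8]/[CH:6]=[C:7](/C1CC1)[C:5](C)=[O:2]>>C[C:4](=O)[O:2]/[C:5](C)=[C:7](/C1CC1)[CH:6]=[O:8]`. On the left, C4 is the carbonyl carbon of an acetyl group, and it is bonded to O8. O8 sits on C6, a carbon with one hydrogen and a double bond to C7. C7 carries the cyclopropyl ring and C5, and C5 carries a methyl group and a double bond to O2. O2 and O8 thus stand on the two carbons next to C7.

Which bonds have to change? O2-C4 forms and O8-C4 breaks, so the acetyl group moves from O8 to O2. C6-O8 rises to a double bond, C7-C6 drops to a single bond, C5-C7 rises to a double bond and O2-C5 drops to a single bond. On the right, O8 is the carbonyl oxygen on C6, and the double bond between carbons joins C5 and C7. As drawn, from left to right, this step is a 1,5-shift of an acyl group between the two oxygens of an enol ester of a 1,3-dicarbonyl compound.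

That leaves the saddle point between the two structures. How high is it, from which point is it counted, and how does the number respond to the level of theory and to a continuum solvent? Unless something else is named, an energy here is an electronic energy at ωB97M-V/def2-TZVP on geometries from B3LYP-D3(BJ)/def2-SVP in the gas phase, and a barrier is counted from the reactant at its lowest located minimum. In the calculation, the step has a barrier in electronic energy above the reactant at its lowest located minimum at ωB97M-V/def2-TZVP//B3LYP-D3(BJ)/def2-SVP in the gas phase that comes to 16.5 kcal/mol.

From where else can the count start? The minimum at the reactant end of the path is a starting point of its own. Counted from there, the same saddle point has a barrier in electronic energy above the minimum at the reactant end of the path at ωB97M-V/def2-TZVP//B3LYP-D3(BJ)/def2-SVP in the gas phase that comes to 15.2 kcal/mol.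

How does the barrier respond to the level of theory, with the geometries held fixed? On the geometries optimised at B3LYP-D3(BJ)/def2-SVP, the saddle point's and those of the minima on both sides, the barrier in electronic energy above the reactant at its lowest located minimum in the gas phase comes to 15.4 kcal/mol at B3LYP-D3(BJ)/def2-SVP, 14.9 kcal/mol at B3LYP-D3(BJ)/6-31G(d), 15.2 kcal/mol at B3LYP-D3(BJ)/def2-TZVP, 17.4 kcal/mol at ωB97X-D/def2-SVP and 16.5 kcal/mol at ωB97M-V/def2-TZVP. Three of these levels can also be set against the level of the geometries themselves. The basis set is the one change in the next two comparisons. Going from B3LYP-D3(BJ)/def2-SVP to B3LYP-D3(BJ)/6-31G(d)//B3LYP-D3(BJ)/def2-SVP, in electronic energy in the gas phase, moves the barrier, counted from the reactant at its lowest located minimum, by 0.5 kcal/mol, which counts as about the same. Likewise, going from B3LYP-D3(BJ)/def2-SVP to B3LYP-D3(BJ)/def2-TZVP//B3LYP-D3(BJ)/def2-SVP, in electronic energy in the gas phase, moves the barrier, counted from the reactant at its lowest located minimum, by 0.2 kcal/mol, which counts as about the same. The functional is the one change in the third comparison: going from B3LYP-D3(BJ)/def2-SVP to ωB97X-D/def2-SVP//B3LYP-D3(BJ)/def2-SVP, in electronic energy in the gas phase, raises the barrier, counted from the reactant at its lowest located minimum, by 2.0 kcal/mol.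

Does a continuum solvent move the barrier? Going from the gas phase to a conductor-like polarizable continuum model of acetonitrile at B3LYP-D3(BJ)/def2-SVP, in electronic energy, moves the barrier, counted from the reactant at its lowest located minimum, by 0.8 kcal/mol, which counts as about the same, and going from the gas phase to the SMD (solvation model based on density) continuum model of acetonitrile at B3LYP-D3(BJ)/def2-SVP, in electronic energy, moves the barrier, counted from the reactant at its lowest located minimum, by 0.5 kcal/mol, which counts as about the same. For the other solvent, going from the gas phase to a conductor-like polarizable continuum model of toluene at B3LYP-D3(BJ)/def2-SVP, in electronic energy, moves the barrier, counted from the reactant at its lowest located minimum, by 0.4 kcal/mol, which counts as about the same, and going from the gas phase to the SMD (solvation model based on density) continuum model of toluene at B3LYP-D3(BJ)/def2-SVP, in electronic energy, moves the barrier, counted from the reactant at its lowest located minimum, by 0.2 kcal/mol, which counts as about the same.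

Where does the step lead? The path has a reaction energy of 0.5 kcal/mol in electronic energy between the minima at the two ends of the path at B3LYP-D3(BJ)/def2-SVP in the gas phase. The step has a reaction energy of 0.7 kcal/mol in electronic energy between the minima at the two ends of the path at ωB97M-V/def2-TZVP//B3LYP-D3(BJ)/def2-SVP in the gas phase.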